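`CC(N)(C[CH2:1]C)[CH:3]=[O:5]`

The reacting carbon C3 is the carbon of an aldehyde group: it carries one hydrogen, is doubly bonded to O5, and is attached to a quaternary carbon. That neighbouring carbon also bears a methyl group, an amino group and a propyl chain. The amino group therefore stands next to C3 and on neither reacting carbon. C1 is the middle carbon of the propyl chain, a methylene carbon with a terminal methyl group on one side and, on the other, a further methylene group that links it to the quaternary carbon. One of the two hydrogens on C1 is H1. With its labels the reactant is `CC(N)(C[CH2:1]C)[CH:3]=[O:5]`, and the whole reaction is drawn as `CC(N)(C[CH2:1]C)[CH:3]=[O:5]>>CC1(N)C[CH:1](C)[CH:3]1[OH:5]`. A class means here the same pattern of bonds that form, break or change their order, between the same elements; its members are steps of two public data sets, computed anew.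

Both structures are neutral and carry no formal charge. Two bonds form in this step: C1-C3 links the middle carbon of the chain to the aldehyde carbon, and O5-H1 links the hydrogen to the oxygen. C1-H1 breaks. C3-O5 drops to a single bond. As drawn, the amino group, both methyl groups and the hydrogen on C3 keep their bonds. At the saddle point, C1, C3, O5 and H1 form a ring of four atoms. The product `C[CH:1]1CC(C)(N)[CH:3]1[OH:5]` contains a new four-membered carbon ring, made up of C1, C3, the quaternary carbon and the methylene carbon between that carbon and C1. In this ring, C3 bears a hydroxyl group and one hydrogen, while C1 bears the methyl group and one hydrogen.

Gas phase, electronic energies, barriers from the minimum at the reactant end of the path; the geometries come from B3LYP-D3(BJ)/def2-SVP. -0.2 kcal/mol: by so much this step's barrier moves from B3LYP/def2-SVP, 83.8 kcal/mol, to B3LYP-D3(BJ)/def2-SVP, 83.6 kcal/mol. Its class, 95 steps computed alike, has a median of -0.5 kcal/mol for that change, with eight of ten from -1.4 kcal/mol to 0.0 kcal/mol: this step lies inside that span. A small median move, -0.5 kcal/mol: what counts on a next step of this class computed alike is the allowance, 0.9 kcal/mol around the barrier at B3LYP/def2-SVP with the median added: it held in eight of ten or more of these steps. For this step the sum is 83.3 kcal/mol and the barrier at B3LYP-D3(BJ)/def2-SVP 83.6 kcal/mol: 0.3 kcal/mol apart, within the allowance; without the median added the miss is 0.2 kcal/mol; this step is one of the 95 steps counted.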